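`COc1ccc([Se@:3](=[O:2])[C@H:6](C)[CH3:4])cc1`

In the reactant `COc1ccc([Se@](=O)C(C)C)cc1`, the selenium atom Se3 carries three drawn substituents: the oxygen O2, joined to it by a double bond; a benzene ring with a methoxy group in the position para to selenium; and the carbon C6. C6 is the methine carbon of an isopropyl group. Besides Se3, it bears one hydrogen, one unlabelled methyl group and the methyl carbon C4. C4 bears three hydrogens, and H4 is the one of these that moves. The benzene ring and its methoxy group hold no labelled atom; the ring sits directly on Se3, and the oxygen of the methoxy group stands at the opposite ring position. The reaction as drawn is `COc1ccc([Se@:3](=[O:2])[C@H:6](C)[CH3:4])cc1>>COc1ccc([Se:3][OH:2])cc1.C[CH:6]=[CH2:4]`. The step drawn here, read from left to right, is a selenoxide syn elimination.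

Read from left to right, the labels name the bonds that change. H4-C4 breaks, and C6-Se3 breaks. H4-O2 forms, and this new bond joins a hydrogen that started on carbon to the oxygen that started on selenium. In the reactant, the named atoms lie along one chain: O2 is bonded to Se3, Se3 to C6, C6 to C4 and C4 to H4. O2 and H4 are the two ends of this chain, and H4-O2 links those two ends. C4-C6 is drawn as a single bond on the left and rises to a double bond on the right. The selenium-oxygen link is drawn double in the reactant and single in the product `COc1ccc([Se:3][OH:2])cc1`, a selenenic acid in which Se3 keeps the benzene ring and O2 now carries the former H4. The second product, `[CH2:4]=[CH:6]C`, is propene. Its C6 keeps the hydrogen and the unlabelled methyl group it had in the reactant, and C4 is now the methylene end of the alkene. The methoxy group and the benzene ring appear unchanged on both sides of the drawing. One molecule enters the step, and two molecules leave it.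

A bond's progress is the share made of its change in Wiberg bond order from end to end of the path; the energies, electronic, in the gas phase, at B3LYP-D3(BJ)/def2-SVP, count from the minimum at the reactant end of the path. 18.1 kcal/mol is the barrier, -3.1 kcal/mol the reaction energy. The saddle point in numbers: H4-O2 1.32 Å (bond order 0.38), H4-C4 1.31 Å (bond order 0.51) and C6-Se3 2.54 Å (bond order 0.40). On the mean the three forming and breaking bonds have come 48% of their way at the saddle point; the 78 steps of its class computed alike show a median of 46%, eight of ten between 44% and 48%: this step lies at the upper edge of that span, within a point of its end. Halved at the median of their reaction energies, -6.5 kcal/mol, these steps show a median of 46% at the saddle points of the more downhill half and of 47% in the other half: within a point of each other: in this class the two halves do not part; this step is of the less downhill half. Three classes computed alike, in the order of their median reaction energies, each with that median and with the median of how far the bonds have come at its saddle points: a 1,3-dipolar cycloaddition of a nitrile ylide to an alkene, 171 steps: -61.9 kcal/mol, 23%; a transfer of two hydrogens from an amine borane to an imine, 82 steps: -20.6 kcal/mol, 38%; this step's class, 78 steps: -6.5 kcal/mol, 46%. In this step's class the bonds have come within 2 points of the class's median in eight of ten or more of the steps: so much to allow for on a next step of the class. B3LYP-D3(BJ)/def2-SVP puts this step's barrier too low: on the same geometries ωB97M-V/def2-TZVP gives 26.4 kcal/mol. At ωB97M-V/def2-TZVP the median reaction energy for the 1,3-dipolar cycloaddition of a nitrile ylide to an alkene would be about -70 kcal/mol in place of -61.9 kcal/mol.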